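Start with what the drawing alone allows, and claim no more: `COC[NH2+:7][BH3-:6].C/[N:2]=[CH:8]/C1CC1>>COC[NH:7][BH2:6].C[NH:2][CH2:8]C1CC1`. On the left, N7 carries a methoxymethyl group, a hydrogen besides H7, and B6. B6 carries two hydrogens besides H6. The drawing gives N7 a formal positive charge and B6 a formal negative charge, and neither charge appears on the right. In the other molecule, N2 carries a methyl group, while C8 carries a cyclopropyl group and one hydrogen. The step drawn here, read from left to right, is a transfer of two hydrogens from an amine borane to an imine. Partner A is `[BH3-:6][NH2+:7]COC`, which bears H7, B6, N7 and H6, and partner B is `C/[N:2]=[CH:8]/C1CC1`, which bears N2 and C8.

What must change? H7 leaves N7 for N2, and H6 leaves B6 for C8. Two bonds must form, H7-N2 and H6-C8, and two must break, H7-N7 and B6-H6. C8-N2 drops to a single bond. The drawing leaves several things open. Is there an intermediate on the way? Do the two hydrogens travel in step? Which partner gives electrons, and what does the whole change cost?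

Begin with the geometry, the thing that can be checked directly. The optimised saddle point has 1.26 Å for H7-N2 and 1.68 Å for H6-C8 and 1.33 Å for H7-N7 and 1.32 Å for B6-H6 at the transition state. A length means little without its reference. The bonds that break begin with H7-N7 measuring 1.05 Å at the reactant end of the path and B6-H6 measuring 1.23 Å. The bonds that form end with H7-N2 measuring 1.02 Å at the product end of the path and H6-C8 measuring 1.12 Å.

Lengths of different bonds are hard to compare, so a common measure is needed. The charges are IAO charges and the bond orders are of Wiberg's kind, in the IAO basis, at B3LYP-D3(BJ)/def2-SVP. How far has each hydrogen come? H7-N7 has covered 47% of the way to its product bond order at the transition state, and H7-N2 has covered 46% of the way to its product bond order. For the other hydrogen, B6-H6 has covered 29% of the way to its product bond order, and H6-C8 has covered 25% of the way to its product bond order. Do the two hydrogens keep pace, then? H7-N2 is further along than H6-C8 at the transition state, and at the transition state, H7-N7 is further along than H6-C8. Where does that place the saddle point between the two ends? The four forming and breaking bonds have made 37% of their change in bond order on average at the transition state, and this is an early transition state. As for an intermediate, the path has a single stage.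

Which atoms carry the motion across the saddle point? The structure has a single imaginary frequency of 1228i cm-1. H7-N7 makes up 47% of the stretching of the four forming and breaking bonds in the imaginary mode, and H7-N2 makes up 39% of the stretching of the four forming and breaking bonds in the imaginary mode.

Now the electrons. Do the frontier orbitals pick out a direction? The gap from the HOMO of partner A to the LUMO of partner B at B3LYP-D3(BJ)/def2-SVP, 7.3 eV, and the gap from the HOMO of partner B to the LUMO of partner A at B3LYP-D3(BJ)/def2-SVP, 7.3 eV, are about the same. The charges must settle it instead: partner B has given up 0.07 e of charge at the transition state, and partner A has taken up 0.07 e of charge at the transition state.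

Only now does the cost come in. Unless something else is named, an energy here is an electronic energy at ωB97M-V/def2-TZVP on geometries from B3LYP-D3(BJ)/def2-SVP in the gas phase and a barrier is counted from the separated molecules. How high is the climb? The calculation arrives at a 15.1 kcal/mol barrier at ωB97M-V/def2-TZVP//B3LYP-D3(BJ)/def2-SVP in the gas phase, in electronic energy, above the separated molecules. What does it cost to bend each partner into shape, and what comes back from their contact? The 36.1 kcal/mol of electronic energy to distort partner A, the 7.9 kcal/mol of electronic energy to distort partner B and the electronic interaction energy of -36.5 kcal/mol between them add up to the barrier of 7.5 kcal/mol in electronic energy above the separated molecules at B3LYP-D3(BJ)/def2-SVP in the gas phase.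

Where does the step end? It ends with a -24.5 kcal/mol reaction energy at ωB97M-V/def2-TZVP//B3LYP-D3(BJ)/def2-SVP in the gas phase, in electronic energy, between the separate, relaxed molecules of the two sides.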